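Start with what sits on the reacting atoms in `CC[C:7]#[N+:2][CH2-:9].CS/[CH:1]=[CH:5]/C>>CC[C:7]1=[N:2][CH2:9][C@H:5](C)[C@H:1]1SC`. On the left, C7 carries an ethyl group and is drawn with a triple bond to N2, which bears a formal plus charge. C9, on the other side of N2, is a bare methylene end with a formal minus charge. In the alkene, C1 holds one hydrogen and a sulfur that carries a methyl group, while C5 holds one hydrogen and a methyl group. Two bonds form, C7-C1 and C9-C5, while C1-C5 drops to a single bond and C7-N2 drops to a double bond. The product is a five-membered ring of four carbons and one nitrogen, with the ethyl group still on C7, the sulfur group on C1 and the methyl group on C5.

The step drawn here, read from left to right, is a 1,3-dipolar cycloaddition of a nitrile ylide to an alkene.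

Anyone planning to use this step wants to ask two things. How high is the barrier, and how far does that figure differ from one level of theory to another? Here the level is B3LYP-D3(BJ)/def2-SVP in the gas phase, energies are told in electronic energy and a barrier is measured from the separated molecules, save where something else is named. The saddle point and the minima on both sides were optimised there, and each other level is a single point on those structures.

For the level that found the structures, the calculation has a 2.8 kcal/mol barrier at B3LYP-D3(BJ)/def2-SVP in the gas phase, in electronic energy, above the separated molecules. Now keep the structures and change the basis set. That single point gives a 1.6 kcal/mol barrier at B3LYP-D3(BJ)/6-31G(d)//B3LYP-D3(BJ)/def2-SVP in the gas phase, in electronic energy, above the separated molecules. The two partners also form a complex, and from there the climb comes out as an 8.1 kcal/mol barrier at B3LYP-D3(BJ)/6-31G(d)//B3LYP-D3(BJ)/def2-SVP in the gas phase, in electronic energy, above the complex of the two partners. One caution: in a basis of this size each partner borrows the other's basis functions once the two are close, which lowers the complex and the transition state by a few kcal/mol against the separated molecules (basis-set superposition).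

What do another functional and another basis set give on the same structures? The answer here is a 4.7 kcal/mol barrier at M06-2X/6-311+G(d,p)//B3LYP-D3(BJ)/def2-SVP in the gas phase, in electronic energy, above the separated molecules.

Now the other end of the step, the ring against the two starting molecules. The optimised minima show a reaction energy of -71.8 kcal/mol at B3LYP-D3(BJ)/def2-SVP in the gas phase, in electronic energy, between the separate, relaxed molecules of the two sides. The first single point brings a reaction energy of -74.8 kcal/mol at B3LYP-D3(BJ)/6-31G(d)//B3LYP-D3(BJ)/def2-SVP in the gas phase, in electronic energy, between the separate, relaxed molecules of the two sides. The second brings a reaction energy of -77.4 kcal/mol at M06-2X/6-311+G(d,p)//B3LYP-D3(BJ)/def2-SVP in the gas phase, in electronic energy, between the separate, relaxed molecules of the two sides.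

Back to the barrier, and to how far each single point lies from the level that found the structures, taken in the same order. For the change of basis set, in electronic energy in the gas phase, the change from B3LYP-D3(BJ)/def2-SVP to B3LYP-D3(BJ)/6-31G(d)//B3LYP-D3(BJ)/def2-SVP lowers the barrier, counted from the separated molecules, by 1.2 kcal/mol. For the remaining level, in electronic energy in the gas phase, the change from B3LYP-D3(BJ)/def2-SVP to M06-2X/6-311+G(d,p)//B3LYP-D3(BJ)/def2-SVP raises the barrier, counted from the separated molecules, by 1.9 kcal/mol.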